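Reading `FC(F)[CH2:8][OH:9].c1csc([CH:5]=[O:4])c1>>FC(F)[CH:8]=[O:9].c1csc([CH2:5][OH:4])c1` from left to right, a chemist sees two bonds to make, H8-C5 and H9-O4, and two to break, H8-C8 and O9-H9. As drawn, from left to right, this step is an uncatalysed transfer of two hydrogens from an alcohol to a carbonyl group. H8 leaves the carbon that carries the difluoromethyl group and lands on the aldehyde carbon attached to the thiophene ring, while H9 goes from the alcohol oxygen to the aldehyde oxygen. In the same step C8-O9 rises to a double bond and C5-O4 drops to a single bond. The product pair is again an alcohol and an aldehyde, with the roles swapped.

What does this step cost? In which kind of energy is that cost quoted, and from which starting line is it counted? Start with the setting, unless another is named: electronic energy, ωB97M-V/def2-TZVP//B3LYP-D3(BJ)/def2-SVP, the gas phase, with a barrier measured from the separated molecules. On that footing the step faces a barrier that comes to 35.7 kcal/mol above the separated molecules, in electronic energy at ωB97M-V/def2-TZVP//B3LYP-D3(BJ)/def2-SVP in the gas phase.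

Bare electronic energy leaves the vibrations out. Once they enter, the calculation gives a barrier that comes to 32.6 kcal/mol above the separated molecules, in electronic energy with zero-point energy at ωB97M-V/def2-TZVP//B3LYP-D3(BJ)/def2-SVP in the gas phase. The enthalpy of activation is the heat content of the saddle point minus that of the starting molecules. For this step it appears as a barrier that comes to 32.2 kcal/mol above the separated molecules, in enthalpy at ωB97M-V/def2-TZVP//B3LYP-D3(BJ)/def2-SVP in the gas phase.

Free energy comes next, in four versions. The plainest version is a barrier that comes to 44.2 kcal/mol above the separated molecules, in free energy (harmonic, 1 atm) at ωB97M-V/def2-TZVP//B3LYP-D3(BJ)/def2-SVP in the gas phase. A new treatment of the low modes brings a barrier that comes to 45.8 kcal/mol above the separated molecules, in free energy (low modes after Grimme, 1 atm) at ωB97M-V/def2-TZVP//B3LYP-D3(BJ)/def2-SVP in the gas phase. A change of standard state brings a barrier that comes to 42.3 kcal/mol above the separated molecules, in free energy (harmonic, 1 M) at ωB97M-V/def2-TZVP//B3LYP-D3(BJ)/def2-SVP in the gas phase. Both changes at once give a barrier that comes to 43.9 kcal/mol above the separated molecules, in free energy (low modes after Grimme, 1 M) at ωB97M-V/def2-TZVP//B3LYP-D3(BJ)/def2-SVP in the gas phase.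

So far every figure has started from the separated molecules. Two partners can also meet and form a complex, and that minimum is a second starting line. Taken from there, the step faces a barrier that comes to 41.6 kcal/mol above the complex of the two partners, in electronic energy at ωB97M-V/def2-TZVP//B3LYP-D3(BJ)/def2-SVP in the gas phase. How far apart do the two zeros lie? Counted from the complex of the two partners the barrier in electronic energy at B3LYP-D3(BJ)/def2-SVP in the gas phase is 11.0 kcal/mol higher than counted from the separated molecules. One caution: in a basis of this size each partner borrows the other's basis functions once the two are close, which lowers the complex and the transition state by a few kcal/mol against the separated molecules (basis-set superposition).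

Where does the step lead? The path shows a reaction energy of 14.9 kcal/mol between the minima at the two ends of the path, in electronic energy at B3LYP-D3(BJ)/def2-SVP in the gas phase. The calculation gives a reaction energy of 12.4 kcal/mol between the minima at the two ends of the path, in electronic energy at ωB97M-V/def2-TZVP//B3LYP-D3(BJ)/def2-SVP in the gas phase.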